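For the step `c1cncc([C:9]([CH2:7][O:4][CH:5]=[CH2:1])=[CH2:2])c1>>c1cncc([C:9](=[CH2:7])[CH2:2][CH2:1][CH:5]=[O:4])c1`, which bonds change, what do the reacting atoms form at the saddle point, and how high is the barrier?

C1-C2 forms and O4-C7 breaks. Four changes of order belong with these: C5-O4 rises to a double bond, C7-C9 rises to a double bond, C1-C5 drops to a single bond and C9-C2 drops to a single bond.

The reactant can be read as a chain from one end to the other. C1 is the methylene end of a vinyl group, C5 is the other carbon of that group, O4 is the ether oxygen, C7 is a methylene group, C9 is the alkene carbon that bears the nitrogen-containing ring, and C2 is the methylene end of that alkene. C1 and C2 are therefore the two ends of a six-atom chain with a double bond at each end, and O4-C7 is its middle bond.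

Joining the two ends and cutting the middle bond gives the product `[CH2:7]=[C:9]([CH2:2][CH2:1][CH:5]=[O:4])c1cccnc1`. There, the sequence runs from O4 through C5, C1 and C2 to C9. C5 carries O4 as the oxygen of an aldehyde group, and C9 carries C7 as a methylene end. C9 keeps the nitrogen-containing ring, and no bond of that ring is among the changes. No hydrogen changes its atom, and both structures are neutral as drawn. At the saddle point the reacting atoms form a ring of six atoms, in a chair shape.

The height of that saddle point is a question for the calculation. Energies are electronic, at B3LYP-D3(BJ)/def2-SVP; the barrier is counted from the minimum at the reactant end of the path; each number in a solvent rests on single points at the gas-phase geometries and is set against the gas phase; 0.5 kcal/mol or less counts as about the same. The calculation gives this step a barrier of 25.1 kcal/mol in the gas phase. Acetonitrile lowers the barrier by 0.5 kcal/mol in the conductor-like model and lowers it by 0.6 kcal/mol in SMD: the first counts as about the same as in the gas phase. Toluene lowers the barrier by 0.3 kcal/mol in the conductor-like model and lowers it by 0.6 kcal/mol in SMD: the first counts as about the same as in the gas phase. Between the two solvents in the conductor-like model the barrier differs by 0.2 kcal/mol, which counts as about the same. Charges are IAO charges. The labelled atoms are C1, C2, O4, C5, C7 and C9, the atoms of the chain as drawn: at them C1-C2 forms, O4-C7 breaks, C5-O4 rises to a double bond, C7-C9 rises to a double bond, C1-C5 drops to a single bond and C9-C2 drops to a single bond. Signs aside, the labelled atoms bear 0.15 e more charge at the transition state than at the reactant end of the path. In every 100 steps computed alike whose labelled atoms bear over 0.10 e more charge, signs aside, at the transition state, acetonitrile in the conductor-like model lowers the barrier in 64, raises it in 16 and leaves it about the same in 20: this step belongs to the 20 with about the same barrier; in SMD acetonitrile lowers this step's barrier.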